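Note to self on the diazenyl shift. On seeing the structures, the forecaster thought of an intramolecular shift across a three-atom unit. Before going through that reasoning, I want what the drawings say written down. The reactant is `[H]/N=N/C(=C)/C(N)=N/C`, with labels `[H]/N=[N:2]/[C:9](=C)/[C:1](N)=[N:8]/C`. The diazenyl group hangs on C9 through N2. C9 also carries a double bond to a terminal methylene group and a single bond to C1. C1 bears an amino group and is doubly bonded to N8, and N8 carries a methyl group. The product is `[H]/N=N/N(C)C(N)=C=C`, with labels `[H]/N=[N:2]/[N:8](C)[C:1](N)=[C:9]=C`. There N2 sits on N8, and C9 is the middle carbon of a cumulated pair of double bonds. So C9-N2 breaks and N2-N8 forms. C1-C9 rises to a double bond, and C1-N8 drops to a single bond. The reacting atoms N2, C9, C1 and N8 close a ring of four atoms at the transition state.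

Now the forecast, made from the structures alone. The forecaster reasoned that a four-membered arrangement of this kind would be tight and would give poor orbital overlap across the short bridge. It expected that to make the step costly. The forecaster thought the lone pair on N2 might ease the shift somewhat. It also reasoned that the amino group on C1 should support some positive character at C1 while the old bond stretches. The methyl group on N8 was thought to make that nitrogen a reasonable partner for the incoming N2. To the forecaster, giving up the extended conjugation for a cumulated system should push the barrier up further. The migrating nitrogen was expected to bridge the two termini, so the forecaster pictured the two partial bonds as comparable in length. In its final guesses the forming bond would be somewhat the longer of the two. From that bridging arrangement the forecaster concluded that the transition state should be central.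

Geometry comes next in these notes. The bond being given up starts with a C9-N2 distance of 1.43 Å at the reactant end of the path. At the saddle point the optimised structure has a C9-N2 distance of 2.01 Å at the transition state. On that length, the forecast of 1.95 Å for C9-N2 is 0.06 Å shorter than the calculated value and counts as a hit. The new nitrogen-nitrogen contact is the other side of the bridge, and the same structure shows an N2-N8 distance of 1.81 Å. The forecast of 2.05 Å for N2-N8 is 0.24 Å longer than the calculated value. For reference, the finished bond ends up with an N2-N8 distance of 1.34 Å at the product end of the path. The frequency analysis of the saddle point shows a single imaginary frequency of 632i cm-1, and within that motion N2-N8 makes up 67% of the stretching of the two forming and breaking bonds in the imaginary mode.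

How far have the bonds come at that point? A convention to fix beforehand: the charges are IAO charges and the bond orders are of Wiberg's kind, in the IAO basis, at B3LYP-D3(BJ)/def2-SVP. The two bonds of the bridge carry an N2-N8 bond order of 0.57 at the transition state and a C9-N2 bond order of 0.51. The backbone of the three-atom unit has a C1-C9 bond order of 1.19 and a C1-N8 bond order of 1.44. Expressed as progress, N2-N8 stands at 47% of its change in bond order, and C9-N2 stands at 52% of its change in bond order. As a single figure, on average the two forming and breaking bonds stand at 50% of their change in bond order. Regarding where the saddle point lies on the path, the blind forecast that the transition state would be central holds: the saddle point is central. A further note on the course of the path: along the path the bonds change in one stage.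

The charges I keep in pairs, reactant end beside saddle point. N8 goes from a charge of -0.34 e on N8 at the reactant end of the path to a charge of -0.16 e on N8 at the transition state. C9 goes from a charge of 0.09 e on C9 at the reactant end of the path to a charge of -0.09 e on C9 at the transition state.

Finally the energies, with the convention for them: barriers are counted from the minimum at the reactant end of the path; unless something else is named they are given in electronic energy, in the gas phase, at ωB97M-V/def2-TZVP//B3LYP-D3(BJ)/def2-SVP. Between the two ends the calculation finds a 26.5 kcal/mol reaction energy in electronic energy between the minima at the two ends of the path at ωB97M-V/def2-TZVP//B3LYP-D3(BJ)/def2-SVP in the gas phase. For the climb I note three levels. The level of the geometries yields a 74.3 kcal/mol barrier in electronic energy above the minimum at the reactant end of the path at B3LYP-D3(BJ)/def2-SVP in the gas phase. A single point on the same structures comes to an 84.6 kcal/mol barrier in electronic energy above the minimum at the reactant end of the path at M06-2X/def2-TZVP//B3LYP-D3(BJ)/def2-SVP in the gas phase. The reference value for these notes is an 84.0 kcal/mol barrier in electronic energy above the minimum at the reactant end of the path at ωB97M-V/def2-TZVP//B3LYP-D3(BJ)/def2-SVP in the gas phase. As to the height, the blind forecast of 44.0 kcal/mol for the barrier in electronic energy above the minimum at the reactant end of the path at ωB97M-V/def2-TZVP//B3LYP-D3(BJ)/def2-SVP in the gas phase lies 40.0 kcal/mol under the calculated value.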